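`O=[c:7]1[o:8][c:2](-c2ccc(-c3ncco3)o2)[n:3][s:9]1`

The five-membered ring holds C7, O8, C2, N3 and S9. C7 carries the exocyclic carbonyl oxygen and sits between O8 and S9. C2 sits between O8 and N3 and carries a furan ring, and that furan in turn bears an oxazole ring.

What is cut, and what comes away? The step as drawn is `O=[c:7]1[o:8][c:2](-c2ccc(-c3ncco3)o2)[n:3][s:9]1>>O=[C:7]=[O:8].c1coc(-c2ccc([C:2]#[N+:3][S-:9])o2)n1`. C2-O8 breaks and S9-C7 breaks. C7 leaves with O8 and the carbonyl oxygen as carbon dioxide, and C2, N3 and S9 stay on the furan as a chain of three atoms. As drawn, from left to right, this step is a loss of carbon dioxide from a 1,3,4-oxathiazol-2-one to a nitrile sulfide.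

What should this cost? The forecaster reasoned that the conjugated chain on C2 would stabilize the developing dipole and also the reactant ring. The forecaster concluded that the net effect on the barrier would stay small. The forecaster judged that the ring bonds to be cut were real sigma bonds. From the structures one would expect nothing about the groups to make the barrier particularly low.

And where should the step end? Carbon dioxide would be an extremely stable product. The forecaster thought the nitrile sulfide would be a high-energy dipole with a weak nitrogen-sulfur bond. The forecaster reasoned that the breaking of two ring bonds would be only partly repaid. The step should then end uphill.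

How high is the saddle point, then? Energies are given in electronic energy at ωB97M-V/def2-TZVP//B3LYP-D3(BJ)/def2-SVP in the gas phase, unless something else is named, and a barrier is counted from the reactant at its lowest located minimum. The calculation finds a 43.7 kcal/mol barrier in electronic energy above the reactant at its lowest located minimum at ωB97M-V/def2-TZVP//B3LYP-D3(BJ)/def2-SVP in the gas phase. As for the climb, the blind forecast of 32.0 kcal/mol for the barrier in electronic energy above the reactant at its lowest located minimum at ωB97M-V/def2-TZVP//B3LYP-D3(BJ)/def2-SVP in the gas phase came out 11.7 kcal/mol too low.

Does the count depend on where it starts? A second zero is available, and from it the path shows a 43.7 kcal/mol barrier in electronic energy above the minimum at the reactant end of the path at ωB97M-V/def2-TZVP//B3LYP-D3(BJ)/def2-SVP in the gas phase.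

What do other levels make of the same geometries? On the geometries optimised at B3LYP-D3(BJ)/def2-SVP, the saddle point's and those of the minima on both sides, the barrier in electronic energy above the reactant at its lowest located minimum in the gas phase comes to 35.1 kcal/mol at B3LYP-D3(BJ)/def2-SVP, 35.0 kcal/mol at B3LYP-D3(BJ)/def2-TZVP, 40.1 kcal/mol at M06-2X/6-311+G(d,p), 41.5 kcal/mol at PBE0-D3(BJ)/def2-SVP and 43.7 kcal/mol at ωB97M-V/def2-TZVP. Taking the shifts one at a time, set against B3LYP-D3(BJ)/def2-SVP, B3LYP-D3(BJ)/def2-TZVP//B3LYP-D3(BJ)/def2-SVP moves the barrier, counted from the reactant at its lowest located minimum, by 0.1 kcal/mol, which counts as about the same, both in electronic energy in the gas phase. Next in line, set against B3LYP-D3(BJ)/def2-SVP, M06-2X/6-311+G(d,p)//B3LYP-D3(BJ)/def2-SVP raises the barrier, counted from the reactant at its lowest located minimum, by 5.0 kcal/mol, both in electronic energy in the gas phase. Last of the three, set against B3LYP-D3(BJ)/def2-SVP, PBE0-D3(BJ)/def2-SVP//B3LYP-D3(BJ)/def2-SVP raises the barrier, counted from the reactant at its lowest located minimum, by 6.4 kcal/mol, both in electronic energy in the gas phase.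

Does a surrounding solvent move the barrier? Each of the two solvents comes with two continuum models. Going from the gas phase to a conductor-like polarizable continuum model of acetonitrile at B3LYP-D3(BJ)/def2-SVP, in electronic energy, moves the barrier, counted from the reactant at its lowest located minimum, by 0.5 kcal/mol, which counts as about the same, while going from the gas phase to the SMD (solvation model based on density) continuum model of acetonitrile at B3LYP-D3(BJ)/def2-SVP, in electronic energy, moves the barrier, counted from the reactant at its lowest located minimum, by 0.1 kcal/mol, which counts as about the same. For the second solvent, going from the gas phase to a conductor-like polarizable continuum model of toluene at B3LYP-D3(BJ)/def2-SVP, in electronic energy, moves the barrier, counted from the reactant at its lowest located minimum, by 0.3 kcal/mol, which counts as about the same, while going from the gas phase to the SMD (solvation model based on density) continuum model of toluene at B3LYP-D3(BJ)/def2-SVP, in electronic energy, moves the barrier, counted from the reactant at its lowest located minimum, by 0.2 kcal/mol, which counts as about the same.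

Where does the step lead? The path has a reaction energy in electronic energy between the minima at the two ends of the path at ωB97M-V/def2-TZVP//B3LYP-D3(BJ)/def2-SVP in the gas phase that comes to 17.8 kcal/mol. It also has a reaction energy in electronic energy between the minima at the two ends of the path at B3LYP-D3(BJ)/def2-SVP in the gas phase that comes to 7.4 kcal/mol. The step has a reaction energy in electronic energy between the separate, relaxed molecules of the two sides at ωB97M-V/def2-TZVP//B3LYP-D3(BJ)/def2-SVP in the gas phase that comes to 21.9 kcal/mol. The blind forecast of 6.0 kcal/mol for the reaction energy in electronic energy between the separate, relaxed molecules of the two sides at ωB97M-V/def2-TZVP//B3LYP-D3(BJ)/def2-SVP in the gas phase came out 15.9 kcal/mol too low.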